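Notes to self on the fragmentation of `N#[C:8]/[C:3](O)=[CH:1]\[OH:4]` into `C#CO` and `N#CO`.

The forecaster pictured a four-centre fragmentation on first seeing the structures. It reasoned that the cyano group would move from carbon to oxygen while the carbon skeleton opened to an alkyne. What the drawing itself says: C8 is the cyano carbon and hangs on C3, O4 is the hydroxyl oxygen on C1, and C3 and C1 are joined by the double bond. The labelled reaction is `N#[C:8]/[C:3](O)=[CH:1]\[OH:4]>>O[C:3]#[CH:1].N#[C:8][OH:4]`. O4-C8 forms, C3-C8 breaks and C1-O4 breaks. C3, C1, O4 and C8 are the reacting atoms, and they close a ring of four atoms at the transition state.

Now the forecaster's chain of thought, kept short. The forecaster reasoned that the cyano group and the hydroxyl group lay on the same side of the double bond, so that no rotation would be needed to bring C8 and O4 within reach. It thought that the hydroxyl hydrogen could stay on its oxygen all the way through. The forecaster argued that a cyclic exchange of bonds among four atoms should be electronically costly, and that the in-plane pi bond and the nitrogen lone pair of the cyano group might soften this penalty. The forecaster judged that two strong bonds would have to be largely given up while only one new bond to oxygen and the extra pi bond of the alkyne would be won. It reasoned that the products would give up the conjugation of the starting material, so that the step should cost energy overall. From that the forecaster inferred that the breaking bonds should be well stretched at the saddle point and that the forming bond should still be fairly long. The barrier was expected to be high, and the transition state was expected to be central.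

On to the computed geometry, bond by bond. The new bond comes up as the opening question, and the optimised saddle point has O4-C8 at 1.47 Å at the transition state. For this distance, the forecast of 1.85 Å for O4-C8 is 0.38 Å longer than the calculated value. For reference, the same contact ends as O4-C8 at 1.29 Å at the product end of the path.

Next the bond from the cyano carbon to the skeleton. It starts as C3-C8 at 1.43 Å at the reactant end of the path, and the saddle point shows C3-C8 at 1.54 Å at the transition state. The forecast of 1.95 Å for C3-C8 is 0.41 Å longer than the calculated value.

The third bond had no length attached to it beforehand, but I want it in these notes anyway. The carbon-oxygen bond of the enol end goes from C1-O4 at 1.35 Å at the reactant end of the path to C1-O4 at 1.98 Å at the transition state. The saddle point is a proper one, with a single imaginary frequency of 549i cm-1, and of the stretching of the three forming and breaking bonds in the imaginary mode, C1-O4 makes up 69%.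

How far has each bond come? A word on definitions: by bond order is meant the Wiberg bond order in the IAO basis, by charge the IAO charge, at B3LYP-D3(BJ)/def2-SVP. In the calculation, O4-C8 has made 63% of its change in bond order at the transition state, and C1-O4 has made 62% of its change in bond order. For the remaining one, C3-C8 has made 24% of its change in bond order. The double bond between the two skeleton carbons carries a bond order of 1.83 for C3-C1. As for the sequence, along the path O4-C8 and C1-O4 change together, and along the path C3-C8 lags behind O4-C8. Also worth writing down: the path runs in one stage, with a synchronicity of 0.74 at the transition state. Over the set, on average the three forming and breaking bonds stand at 50% of their change in bond order at the transition state. Regarding the place of the saddle point on the path, the blind forecast that the transition state would be central holds: this is a central transition state.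

Energies close these notes. Convention: what follows is electronic energy at ωB97M-V/def2-TZVP on geometries from B3LYP-D3(BJ)/def2-SVP in the gas phase wherever nothing else is named, with each barrier counted from the minimum at the reactant end of the path. The two ends of the path are separated by a reaction energy in electronic energy between the minima at the two ends of the path at ωB97M-V/def2-TZVP//B3LYP-D3(BJ)/def2-SVP in the gas phase that comes to 44.0 kcal/mol. The climb to the four-membered saddle point is a barrier in electronic energy above the minimum at the reactant end of the path at ωB97M-V/def2-TZVP//B3LYP-D3(BJ)/def2-SVP in the gas phase that comes to 92.0 kcal/mol. Set against that number, the blind forecast of 56.0 kcal/mol for the barrier in electronic energy above the minimum at the reactant end of the path at ωB97M-V/def2-TZVP//B3LYP-D3(BJ)/def2-SVP in the gas phase lies 36.0 kcal/mol under the calculated value.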